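`C[C:3](C)=[N:5][CH2:8][CH:9]=O`

Two methyl groups sit on C3, N5 joins C3 to the methylene carbon C8, and C8 carries C9, the carbon of a formyl group, in the step `C[C:3](C)=[N:5][CH2:8][CH:9]=O>>C[C:3](C)([N:5]=[CH2:8])[CH:9]=O`. Its class: steps of two public data sets, computed anew, in which bonds between the same elements form, break and change their order in the same pattern.

The reactant is an open-chain imine with an aldehyde at the other end of the chain. C3 and N5 share the double bond of the imine, and the chain runs from N5 through C8 to C9. C3 bears no hydrogen: besides its double bond to N5, it has two bonds, one to each methyl carbon. N5 bears no hydrogen either, and its neighbours are C3 and C8. C8 bears two hydrogens, and C9 bears one hydrogen and a doubly bonded oxygen. As drawn, the molecule is neutral, has no formal charge on any atom and contains no ring.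

Four bonds change, all of them among C3, N5, C8 and C9: one forms, one breaks and two change their order. C8-C9 breaks and C3-C9 forms, which passes the formyl group, intact, from C8 to C3. C3-N5 drops to a single bond, and C8-N5 rises to a double bond. The two methyl groups, the two hydrogens on C8, the hydrogen on C9 and the carbon-oxygen double bond stand outside these changes.

New in the product are a quaternary C3, bearing two methyl groups, N5 and the formyl carbon, and a methylene end at C8, doubly bonded to N5. The product has the same atoms as the reactant and is again an imine and an aldehyde. At the saddle point, the reacting atoms C3, N5, C8 and C9 form a ring of four atoms.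

Barriers from the minimum at the reactant end of the path, in electronic energy, in the gas phase, on geometries optimised at B3LYP-D3(BJ)/def2-SVP. At M06-2X/def2-TZVP this step's barrier is 70.2 kcal/mol, at ωB97M-V/def2-TZVP 72.2 kcal/mol: a move by +2.0 kcal/mol. Of its class 135 steps are computed alike: for them that move has a median of +0.7 kcal/mol, and eight of ten lie between -1.7 kcal/mol and +2.5 kcal/mol: this step lies inside that span. For a next step of this class computed alike: add the class's median to the barrier at M06-2X/def2-TZVP and allow for 2.4 kcal/mol: in eight of ten or more of these steps the sum lay that near the barrier at ωB97M-V/def2-TZVP. For this step the sum is 70.9 kcal/mol and the barrier at ωB97M-V/def2-TZVP 72.2 kcal/mol: 1.3 kcal/mol apart, within the allowance; with nothing added the two barriers lie 2.0 kcal/mol apart; this step is itself among the 135 steps counted.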